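What does "the barrier" mean for the step `C/[N:9]=[N+:2](\C)[N-:1]C(=O)C(F)(F)F.COC[CH:7]=[CH2:4]>>COC[C@H:7]1[N:1](C(=O)C(F)(F)F)[N:2](C)[N:9](C)[CH2:4]1`, and which numbers can it take?

As drawn, N1 carries the trifluoroacetyl group and a formal negative charge. Its neighbour N2 carries a methyl group and a formal positive charge. N9 carries the second methyl group and is joined to N2 by a double bond. On the alkene, C7 bears the methoxymethyl group and C4 is the methylene end. The new bonds N9-C4 and N1-C7 form, which closes a ring of three nitrogens and two carbons, while N9-N2 and C4-C7 each drop to a single bond. The step drawn here, read from left to right, is a 1,3-dipolar cycloaddition of an azimine to an alkene.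

The forecaster reasoned that the trifluoroacetyl group on N1 should lower the highest occupied orbital of the dipole. The alkene should then react through its own filled pi orbital into the empty orbital of the dipole. The forecaster expected the methoxymethyl group to help that interaction mildly. The forecaster judged the barrier from what an acylated nitrogen dipole should need with a simple alkene. For the reaction energy, the forecaster reasoned that trading a carbon-carbon pi bond and a nitrogen-nitrogen pi bond for two new bonds to nitrogen should release energy. The forecaster expected the repelling lone pairs of three adjacent nitrogens to cost part of that gain. The forecaster also expected the acyl group to lose much of its conjugation.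

Energies are given in electronic energy at ωB97M-V/def2-TZVP//B3LYP-D3(BJ)/def2-SVP in the gas phase, unless something else is named, and a barrier is counted from the separated molecules. The starting point is the bare electronic energy, where the calculation gives a barrier of 10.4 kcal/mol in electronic energy above the separated molecules at ωB97M-V/def2-TZVP//B3LYP-D3(BJ)/def2-SVP in the gas phase. The blind forecast of 18.0 kcal/mol for the barrier in electronic energy above the separated molecules at ωB97M-V/def2-TZVP//B3LYP-D3(BJ)/def2-SVP in the gas phase lies 7.6 kcal/mol over the calculated value.

Zero-point energy comes first, with a barrier of 12.3 kcal/mol in electronic energy with zero-point energy above the separated molecules at ωB97M-V/def2-TZVP//B3LYP-D3(BJ)/def2-SVP in the gas phase. At the level of the geometry, going from electronic energy to electronic energy with zero-point energy at B3LYP-D3(BJ)/def2-SVP in the gas phase raises the barrier, counted from the separated molecules, by 1.9 kcal/mol. Enthalpy comes next, with a barrier of 11.4 kcal/mol in enthalpy above the separated molecules at ωB97M-V/def2-TZVP//B3LYP-D3(BJ)/def2-SVP in the gas phase.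

The free energy of activation is the free-energy difference between the transition state and the reactants in their standard state. Here the saddle point stands at a barrier of 26.7 kcal/mol in free energy (harmonic, 1 atm) above the separated molecules at ωB97M-V/def2-TZVP//B3LYP-D3(BJ)/def2-SVP in the gas phase. On the geometry's own level, going from electronic energy to free energy (harmonic, 1 atm) at B3LYP-D3(BJ)/def2-SVP in the gas phase raises the barrier, counted from the separated molecules, by 16.3 kcal/mol. The Grimme treatment of the low modes leads to a barrier of 26.9 kcal/mol in free energy (low modes after Grimme, 1 atm) above the separated molecules at ωB97M-V/def2-TZVP//B3LYP-D3(BJ)/def2-SVP in the gas phase. The other standard state leads to a barrier of 24.8 kcal/mol in free energy (harmonic, 1 M) above the separated molecules at ωB97M-V/def2-TZVP//B3LYP-D3(BJ)/def2-SVP in the gas phase. Both choices at once lead to a barrier of 25.0 kcal/mol in free energy (low modes after Grimme, 1 M) above the separated molecules at ωB97M-V/def2-TZVP//B3LYP-D3(BJ)/def2-SVP in the gas phase.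

The level of theory is the remaining question. Keeping the structures of the saddle point and of the minima on both sides as B3LYP-D3(BJ)/def2-SVP gave them, the barrier in electronic energy above the separated molecules in the gas phase is 2.7 kcal/mol at B3LYP-D3(BJ)/def2-SVP, 13.5 kcal/mol at B3LYP/6-31G(d), 7.8 kcal/mol at M06-2X/6-311+G(d,p), 12.4 kcal/mol at ωB97X-D/def2-TZVP and 10.4 kcal/mol at ωB97M-V/def2-TZVP. Each shift starts from the level of the geometry. Going from B3LYP-D3(BJ)/def2-SVP to B3LYP/6-31G(d)//B3LYP-D3(BJ)/def2-SVP, in electronic energy in the gas phase, raises the barrier, counted from the separated molecules, by 10.8 kcal/mol. Going from B3LYP-D3(BJ)/def2-SVP to M06-2X/6-311+G(d,p)//B3LYP-D3(BJ)/def2-SVP, in electronic energy in the gas phase, raises the barrier, counted from the separated molecules, by 5.1 kcal/mol. Going from B3LYP-D3(BJ)/def2-SVP to ωB97X-D/def2-TZVP//B3LYP-D3(BJ)/def2-SVP, in electronic energy in the gas phase, raises the barrier, counted from the separated molecules, by 9.7 kcal/mol.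

The step leads to the ring with a reaction energy in electronic energy between the minima at the two ends of the path at ωB97M-V/def2-TZVP//B3LYP-D3(BJ)/def2-SVP in the gas phase that comes to -37.8 kcal/mol. The geometry's own level has a reaction energy in electronic energy between the minima at the two ends of the path at B3LYP-D3(BJ)/def2-SVP in the gas phase that comes to -33.2 kcal/mol. The step also carries a reaction energy in electronic energy between the separate, relaxed molecules of the two sides at ωB97M-V/def2-TZVP//B3LYP-D3(BJ)/def2-SVP in the gas phase that comes to -51.9 kcal/mol. The blind forecast of -26.0 kcal/mol for the reaction energy in electronic energy between the separate, relaxed molecules of the two sides at ωB97M-V/def2-TZVP//B3LYP-D3(BJ)/def2-SVP in the gas phase lies 25.9 kcal/mol over the calculated value.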